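What does our forecaster think first, seeing only these structures on the board: `CCCC[S:9]C.C[CH:4](C)[Br:3]>>CCCC[S@+:9](C)[CH:4](C)C.[Br-:3]`? The step drawn here, read from left to right, is a bimolecular alkylation of a sulfide by an alkyl halide to a sulfonium salt. Partner A is `CCCC[S:9]C`, which bears S9, and partner B is `C[CH:4](C)[Br:3]`, which bears Br3 and C4. Let us read the drawing together. S9 carries a butyl group and a methyl group. C4 carries Br3, a hydrogen and two methyl groups. Two neutral molecules go in, and a sulfonium cation and a bromide anion come out: the S9-C4 bond forms and the C4-Br3 bond breaks.

The forecaster thought of S9 coming in at C4 from the side opposite Br3. It reasoned that a neutral sulfur would be a weaker attacker than an anionic one. The forecaster argued that the two methyl groups on C4 would stand in the way of that approach and raise the barrier. The butyl and methyl groups on sulfur were expected to do little to hinder it. From these points the forecaster inferred a single figure for the barrier above the complex. Bromide should leave readily, and the forecaster expected C4-Br3 to be stretched beyond its resting length. The forming S9-C4 bond should still be long at the transition state, and the forecaster guessed the same length for both bonds. The forecaster reasoned that the two bonds would be displaced about equally, so it concluded that the transition state would be central.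

Now we turn to the calculation, and we take the geometry one bond at a time, keeping the energies for the end of the board. We begin with the bond that breaks, C4-Br3. The optimised structure has a C4-Br3 distance of 2.03 Å at the reactant end of the path. Moving along the path, we come to a C4-Br3 distance of 2.68 Å at the transition state. The forecast of 2.45 Å for C4-Br3 came out 0.23 Å too short.

Then the bond that forms, S9-C4. Looking from the far side of the path, we find an S9-C4 distance of 1.86 Å at the product end of the path. Coming back along the path, we have an S9-C4 distance of 2.69 Å at the transition state. The forecast of 2.45 Å for S9-C4 came out 0.24 Å too short.

What else belongs to the shape of this point on the path? The three atoms S9, C4 and Br3 span an angle S9-C4-Br3 of 150° at the transition state. The motion over the top comes with a single imaginary frequency of 295i cm-1. Within that motion, of the stretching of the two forming and breaking bonds in the imaginary mode, S9-C4 makes up 55%.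

How far has each bond come at that point? We need a measure for this. On the board we note that the charges are IAO charges and the bond orders are of Wiberg's kind, in the IAO basis, at B3LYP-D3(BJ)/ma-def2-SVP (with p functions on hydrogen). For the two bonds we write down S9-C4 with a bond order of 0.28 at the transition state and C4-Br3 with a bond order of 0.36. In terms of change, S9-C4 stands at 30% of its change in bond order, and C4-Br3 stands at 61% of its change in bond order. The two forming and breaking bonds have made 45% of their change in bond order on average. And where does that put the transition state on the way across? The blind forecast that the transition state would be central holds: the saddle point is central. Comparing the two bonds, we note a synchronicity of 0.66 at the transition state, and at the transition state, C4-Br3 is further along than S9-C4. The path has a single stage. What moves between the partners? Partner A has given up 0.22 e of charge at the transition state, and partner B has taken up 0.22 e of charge at the transition state.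

Last come the energies, which we have held back until here. The level is PBE0-D3(BJ)/def2-TZVP//B3LYP-D3(BJ)/ma-def2-SVP (with p functions on hydrogen) in a conductor-like polarizable continuum model of acetonitrile and the energies are given in free energy (low modes after Grimme, 1 atm), unless something else is named; a barrier is counted from the complex of the two partners; the geometries were optimised in that medium too. Which orbital pair stands closer across the two partners? The gap from the HOMO of partner A to the LUMO of partner B at B3LYP-D3(BJ)/ma-def2-SVP (with p functions on hydrogen), 5.6 eV, is smaller than the gap from the HOMO of partner B to the LUMO of partner A at B3LYP-D3(BJ)/ma-def2-SVP (with p functions on hydrogen), 8.1 eV. What does it cost to bend the partners into shape, and what comes back from their contact? The 0.1 kcal/mol of electronic energy to distort partner A, the 20.4 kcal/mol of electronic energy to distort partner B and the electronic interaction energy of -9.0 kcal/mol between them add up to the barrier of 11.5 kcal/mol in electronic energy above the separated molecules at B3LYP-D3(BJ)/ma-def2-SVP (with p functions on hydrogen) in a conductor-like polarizable continuum model of acetonitrile. For the step from end to end we write down a reaction energy of -8.9 kcal/mol in free energy (low modes after Grimme, 1 atm) between the minima at the two ends of the path at PBE0-D3(BJ)/def2-TZVP//B3LYP-D3(BJ)/ma-def2-SVP (with p functions on hydrogen) in a conductor-like polarizable continuum model of acetonitrile. The last line on the board is the climb itself, and the calculation places it as a barrier of 19.0 kcal/mol in free energy (low modes after Grimme, 1 atm) above the complex of the two partners at PBE0-D3(BJ)/def2-TZVP//B3LYP-D3(BJ)/ma-def2-SVP (with p functions on hydrogen) in a conductor-like polarizable continuum model of acetonitrile. The blind forecast of 24.0 kcal/mol for the barrier in free energy (low modes after Grimme, 1 atm) above the complex of the two partners at PBE0-D3(BJ)/def2-TZVP//B3LYP-D3(BJ)/ma-def2-SVP (with p functions on hydrogen) in a conductor-like polarizable continuum model of acetonitrile came out 5.0 kcal/mol too high.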